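`CCCC[C@H]1C[C:2](=[O:1])c2cc(OC)ccc2N1.[RuH:4]<-1<-2<-3<-4<-5<-6([N](S(c7ccc(cc7)C)(=O)=O)CC[NH2:3]1)<-[cH]1[cH]2[cH]6[cH]3[cH]5[cH]14`

Next to Ru4 sit the hydride H4, the amine nitrogen N3 with its H3, and a sulfonamide nitrogen, and your question is this: how much does the step cost? Here it is, a ketone meeting a ruthenium hydride complex: `CCCC[C@H]1C[C:2](=[O:1])c2cc(OC)ccc2N1.[RuH:4]<-1<-2<-3<-4<-5<-6([N](S(c7ccc(cc7)C)(=O)=O)CC[NH2:3]1)<-[cH]1[cH]2[cH]6[cH]3[cH]5[cH]14>>CCCC[C@H]1C[C@@H:2]([OH:1])c2cc(OC)ccc2N1.[Ru:4]<-1<-2<-3<-4<-56([NH:3]CC[N]6S(c6ccc(C)cc6)(=O)=O)<-[cH]6[cH]5[cH]4[cH]1[cH]3[cH]62`

Both geometries and energies stem from a neural network potential, OrbMol v2. An arrow in the drawing marks a ligand atom that lends electrons to the metal, and neighbouring carbons with arrows are held side-on as one unit. In the starting complex Ru4 holds benzene and a tosylated ethylenediamine. The two molecules lie together as one complex at the start and at the end. In the ketone, C2 carries O1 and sits in a ring fused to a methoxy-bearing benzene ring, and that same ring holds a nitrogen and a butyl group. The step is a transfer of two hydrogens, one from ruthenium and one from nitrogen, to a carbonyl group. As drawn, C2-H4 and O1-H3 form while Ru4-H4 and N3-H3 break. In the arrangement computed, the aromatic ring on C2 faces the ring ligand of Ru4.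

The forecaster was given the structures, the type of step, the method and a remark on the start, but no number. The forecaster took H4 as the hydridic partner and H3 on the neutral amine nitrogen as the acidic one, and it reasoned that they travel through one ring in a concerted but uneven step, with the hydride leading, O1 gaining H3 late, and a strong hydrogen bond from N3 to O1 stabilising the developing alkoxide. It judged the ketone a poor acceptor, as the nitrogen ortho to the carbonyl pushes electron density into C2 as a vinylogous amide, the methoxy group adds little relief, and the conjugation lost on reduction raises both barrier and reaction energy above those of a plain aryl ketone, while the remote butyl group matters little. It expected an edge-to-face contact between the polarised ring hydrogens of the benzene ligand and the arene on C2 to lower the saddle point modestly. It reasoned that the sulfonyl amide nitrogen helps the metal accept the change to an amido centre by donating into the vacated site, and that a hydrogen bond from the alcohol to N3 holds the product together, only mildly uphill. The forecaster therefore expected a modest barrier and a slightly endothermic step. It judged the saddle point fairly late, as the acceptor is deactivated, with the metal-hydride bond moderately stretched.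

Now the calculation. OrbMol v2 aims to copy ωB97M-V/def2-TZVPD, and a small network trained at that level on similar steps corrected the electronic energies. Electronic energies contain no zero-point energy, while a hydrogen moves in this step. The scale is gas-phase electronic energy, from the starting minimum. The answer to your question is a climb of 21.8 kcal/mol to the saddle point. One conformer and arrangement of the partners was followed, and a lower one is not ruled out. The end lies 12.9 kcal/mol above the start, which leaves a barrier that comes to 8.9 kcal/mol for the way back. On the barrier the forecaster gave 11.0 kcal/mol, which is 10.8 kcal/mol too low. On the end minus the start the forecaster named 5.0 kcal/mol, which is 7.9 kcal/mol too low.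

Turn next to the geometry. C2-H4 is 1.23 Å at the top of the barrier, and at the top of the barrier Ru4-H4 reads 1.84 Å. At the top of the barrier N3-H3 comes to 1.23 Å, and O1-H3 measures 1.27 Å at the top of the barrier. At the transition state the hydride lies nearer to carbon than to the metal but still bridges both, and the proton is on the move. O1-C2 is 1.33 Å at the top of the barrier, and at the top of the barrier Ru4-N3 stands at 2.08 Å. The angle Ru4-H4-C2 measures 154° at the top of the barrier, and the angle N3-H3-O1 measures 168° at the top of the barrier. Set the forecast beside those distances. The guess for C2-H4 at the saddle point, 1.50 Å, was 0.27 Å too long, and the forecast of 1.75 Å for Ru4-H4 in the transition structure lay 0.09 Å too short. Bond lengths at the start and the end are left out, as too few were checked. A stop on the way, at an ion pair in which only the hydride has moved, is not ruled out by this method, and it would mean a second saddle point.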